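Consider `[H]/[N:10]=[CH:11]\C(O)(O)O.O=[CH:8]O>>O=[C:8](O)[NH:10][CH2:11]C(O)(O)O`, the first reaction, and `N[N:9]=[CH2:6].C=[CH:7][C:5](=O)CO>>C=[CH:7][N:9](N)[CH2:6][C:5](=O)CO`, the second reaction. Of the addition of formic acid across an imine and the addition of a vinyl ketone across a hydrazone, which has the higher free-energy barrier, and how far apart do the two barriers stand in electronic energy and in free energy?

The first reaction begins from an imine, `[H]/[N:10]=[CH:11]\C(O)(O)O`, and formic acid, `O=[CH:8]O`. The imine nitrogen, N10, carries a hydrogen and is doubly bonded to C11. C11 bears a hydrogen of its own and a carbon substituent that holds three hydroxy groups. Formic acid has a single carbon, C8, which bears a carbonyl oxygen, a hydroxy group and the hydrogen H8. Across the arrow H8 leaves C8 and ends on C11: C8-H8 breaks and C11-H8 forms. In the same step N10-C8 forms, and C11-N10 drops to a single bond. The reacting atoms form a ring of four atoms at the transition state, with C8 and H8 from formic acid and N10 and C11 from the imine.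

The product, `O=[C:8](O)[NH:10][CH2:11]C(O)(O)O`, holds what the starting materials did not: a carbamic acid group, in which C8 keeps its carbonyl oxygen and its hydroxy group and now carries nitrogen in the place of hydrogen. N10 keeps its own hydrogen and stands between C8 and C11. C11 is now a methylene carbon, still attached to the carbon with the three hydroxy groups. That carbon and its hydroxy groups stay outside the bond changes as drawn.

The second reaction begins from the hydrazone of formaldehyde, `N[N:9]=[CH2:6]`, and a vinyl ketone, `C=[CH:7][C:5](=O)CO`. In the hydrazone, N9 is doubly bonded to the methylene carbon C6 and singly bonded to an amino nitrogen. The ketone has its carbonyl carbon, C5, attached to C7, the inner carbon of the vinyl group, and to a hydroxymethyl group. Here the bond that is cut joins two carbons: C5-C7 breaks. In the same step C6-C5 forms, N9-C7 forms, and C6-N9 drops to a single bond. The reacting atoms again form a ring of four atoms at the transition state, with C5 and C7 from the ketone and N9 and C6 from the hydrazone.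

The product, `C=[CH:7][N:9](N)[CH2:6][C:5](=O)CO`, has N9 carrying three groups: the amino nitrogen, the vinyl group by way of C7, and C6, which links on to the ketone carbon C5. The carbonyl oxygen and the hydroxymethyl group stay on C5, and the terminal methylene of the vinyl group stays on C7. No bond to hydrogen stands among the changes drawn here.

Read together, the two drawings share one outline: a single bond of one partner is cut, and its two ends go to the two ends of a carbon-nitrogen double bond. In both reactions the nitrogen of that double bond gains a new bond to carbon. In the first reaction the cut bond ends at a hydrogen, and that hydrogen travels to carbon. In the second reaction the cut bond joins two carbons, and each of them finds a new heavy-atom partner. The partners differ in much else: a carbon with three hydroxy groups stands in the first reaction, and a nitrogen-nitrogen bond, a vinyl group and a ketone stand in the second. Side by side, one or more of the bonds that form or break in the first reaction end at a hydrogen atom, in the second reaction none does; both start from two molecules and end as one; the two are paired because their electronic barriers lie within 5.0 kcal/mol, their heavy atoms within three, they share no molecule and are not of one class.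

All barriers here stand at ωB97M-V/def2-TZVP on geometries from B3LYP-D3(BJ)/def2-SVP in the gas phase; each barrier is counted from the separated molecules. Temperature 298.15 K; zero-point and thermal terms from a frequency calculation at B3LYP-D3(BJ)/def2-SVP. From electronic energy to free energy, the first reaction's barrier in kcal/mol reads 71.6 (electronic energy), 70.3 (zero-point energy added), 69.6 (enthalpy), 82.2 (free energy, harmonic, 1 atm), 80.7 (free energy, low modes after Grimme, 1 M). For the second reaction, in kcal/mol: 72.3 in electronic energy, 73.4 with zero-point energy, 72.4 as an enthalpy, 86.3 as a free energy (harmonic, 1 atm), 84.4 as a free energy (low modes after Grimme, 1 M). From 1 atm to 1 M both free-energy barriers fall by 1.9 kcal/mol at 298.15 K (RT ln 24.46): in each reaction two molecules become one saddle point. Apart from the standard state, the last step moves the first reaction's barrier by +0.4 and the second's by 0.0 kcal/mol: the low modes' treatment after Grimme.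

The two barriers, within 1.0 kcal/mol of each other in electronic energy, lie 3.7 kcal/mol apart in free energy (low modes after Grimme, 1 M), the second reaction's the higher. Step by step, the first reaction's barrier less the second's changes by -2.4 with zero-point energy, by +0.3 on the way to enthalpy, by -1.3 on the way to free energy and by +0.4 kcal/mol in the last step: together -3.0 kcal/mol, from -0.7 kcal/mol in electronic energy to -3.7 kcal/mol in free energy (low modes after Grimme, 1 M); a plus raises the first reaction's barrier against the second's. The largest of the four parts is that of zero-point energy; among pairs of this kind (a hydrogen at the changing bonds in one reaction alone; both from two molecules to one) chosen as this one is, computed alike, in which one step leads at all, it is that step in 57 of every 100. With zero-point energy the first reaction's barrier changes by -1.3 and the second reaction's by +1.1 kcal/mol: the lower step is the first reaction's.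

The bond C8-H8 sits in formic acid, where H8 stands on the carbon that bears the carbonyl oxygen and the hydroxy group. As drawn, the first reaction starts with seven bonds to hydrogen, the second with ten. Above 2,500 cm-1 the first reaction has seven modes in the two separate molecules and six at the saddle point, the second ten and ten; in both the first count equals the number of bonds to hydrogen atoms; in the first reaction one bond to hydrogen breaks, C8-H8, and one such mode is missing at the saddle point; in the second reaction none breaks and none is missing. Of the two zero-point steps the modes above 2,500 cm-1 give -3.8 in the first reaction and +0.2 kcal/mol in the second, the lower in the first reaction; all other modes together give +2.5 in the first and +0.9 kcal/mol in the second. In this pair, as in 67 of 100 of its kind, the lower zero-point step is that of the reaction with a hydrogen among the atoms whose bonds form or break; here every pair of the kind is counted, whichever step leads, and only the two zero-point steps are compared. In the first reaction one stretch of a bond to hydrogen, a mode above 2,500 cm-1, is there in the two separate molecules and not at the saddle point: that of the bond that breaks; its zero-point energy comes off the barrier; all other modes together close again 1.6 kcal/mol of the gap of 4.0 kcal/mol that the modes above 2,500 cm-1 put between the two zero-point steps.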